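At the reactant end of the path stand two separate molecules, the sulfine `CC(=O)/[C:6](C)=[S+:9]/[O-:3]` and the alkene `CS[CH:5]=[CH2:4]`. In the sulfine, C6 bears a methyl group and a carbonyl group and is double-bonded to S9; S9 carries a formal positive charge and is singly bonded to O3, which carries a formal negative charge. In the alkene, C5 bears the methylthio group, and C4 is the methylene end of the double bond C4-C5. The reaction as drawn is `CC(=O)/[C:6](C)=[S+:9]/[O-:3].CS[CH:5]=[CH2:4]>>CS[C@@H:5]1[O:3][S:9][C@@:6](C)(C(C)=O)[CH2:4]1`. As drawn, from left to right, this step is a 1,3-dipolar cycloaddition of a sulfine (a thiocarbonyl oxide) to an alkene. This sulfine has two forms, and this step starts from the one with the larger group on carbon across from the oxygen; its barrier and reaction energy count from that form alone. The drawing names two bonds that form, C6-C4 and O3-C5. C6-S9 drops to a single bond, and C4-C5 drops to a single bond. The product `CS[C@H:5]1[CH2:4][C@:6](C)(C(C)=O)[S:9][O:3]1` holds a five-membered ring. That ring runs from O3 through S9, C6 and C4 to C5, and C5 is bonded back to O3. C5 keeps the methylthio group, and C6 keeps the methyl and carbonyl groups. S9 and O3 carry no formal charge in the ring. The optimised transition state has a ring of five reacting atoms, an exo arrangement with the methylthio group as the reference group, and an s-trans carbonyl group on C6.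

In what follows, the level is B3LYP-D3(BJ)/def2-SVP in the gas phase, the energies are given in electronic energy and a barrier is counted from the complex of the two partners, unless something else is named. Throughout, bond orders are Wiberg bond orders in the IAO basis. The atom pairs to watch are C6 with C4 and O3 with C5, and in the calculation the point at 3% of the stretch of the path in which the bonds change has an electronic energy at B3LYP-D3(BJ)/def2-SVP in the gas phase of 8.7 kcal/mol above the complex of the two partners, with 2.64 Å for C6-C4 (bond order 0.07), 2.72 Å for O3-C5 (0.05). Where does the transition state lie on this stretch? The transition state comes at 41% of the stretch of the path in which the bonds change. How high is it? The calculation finds a barrier that comes to 17.2 kcal/mol above the complex of the two partners, in electronic energy at B3LYP-D3(BJ)/def2-SVP in the gas phase. Beside it stands a barrier that comes to 23.9 kcal/mol above the complex of the two partners, in electronic energy at ωB97M-V/def2-TZVP//B3LYP-D3(BJ)/def2-SVP in the gas phase. How far have the two forming bonds come at the transition state? The two forming bonds have made 37% of their change in bond order at the transition state, on average: by that measure (under 40% early, over 60% late) it is early; where it lies on the way, in per cent of the stretch, is another measure. Which of the two has come further there? At the transition state, O3-C5 is less advanced than C6-C4. Do C6-C4 and O3-C5 change together, or one after the other? Along the path O3-C5 lags behind C6-C4. Along the path the bonds change in one stage.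

Again C6 with C4 and O3 with C5 are the atoms to look at: the point at 97% of the stretch of the path in which the bonds change has an electronic energy at B3LYP-D3(BJ)/def2-SVP in the gas phase of 17.1 kcal/mol below the complex of the two partners, with 1.56 Å for C6-C4 (bond order 0.96), 1.63 Å for O3-C5 (0.83). At 97% of that stretch the path is not yet at its end: the energy there lies 10.4 kcal/mol above the minimum at the product end of the path. The step has a -27.5 kcal/mol reaction energy between the minima at the two ends of the path, in electronic energy at B3LYP-D3(BJ)/def2-SVP in the gas phase.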